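What sits on the reacting atoms as drawn? The diene `[CH2:4]=[CH:5][C:6](=[CH2:3])C` carries a methyl group on C6, and the diene `C=CC(=C)S(C)(=O)=O` carries a methylsulfonyl group on that same carbon. The partner in both reactions is `[CH2:1]=[C:7](Br)C=O`, whose C7 bears a bromine and an aldehyde group, joined to the methylene end C1.

Which bonds change? Two new bonds close a ring of six carbons: C4-C1 forms, and C3-C7 forms. C5-C6 rises to a double bond. C4-C5 drops to a single bond, C6-C3 drops to a single bond, and C1-C7 drops to a single bond.

Where does the change sit? No new bond reaches C6. The group stands next to C3, one end of the new bond C3-C7.

What should this change do to the barrier? The forecaster pictured the diene handing electron density to an electron-poor partner, with the barrier falling as the diene became richer. The forecaster reasoned that the methyl group would raise the highest occupied orbital of the diene and tighten the orbital match with the partner. The methylsulfonyl group was expected to pull density out of the diene, to lower its occupied orbitals and to widen the gap to the vacant orbital of the partner. The forecaster concluded that the methyl member would have the lower barrier, and it guessed a definite size for the gap.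

What follows is electronic energy at ωB97M-V/def2-TZVP on geometries from B3LYP-D3(BJ)/def2-SVP in the gas phase wherever nothing else is named, with each barrier counted from the separated molecules. On the order of the two members, the blind forecast that the methyl member would have the lower barrier does not hold: the barrier in electronic energy above the separated molecules at ωB97M-V/def2-TZVP//B3LYP-D3(BJ)/def2-SVP in the gas phase for the methylsulfonyl member, 14.8 kcal/mol, is lower than that for the methyl member, 17.0 kcal/mol. The gap itself: the blind forecast of 3.5 kcal/mol for the gap by which the methyl member would lie below the other, both barriers taken in electronic energy above the separated molecules at ωB97M-V/def2-TZVP//B3LYP-D3(BJ)/def2-SVP in the gas phase, came out 5.7 kcal/mol too large.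

What separates the two barriers in the calculation? The barrier in electronic energy above the separated molecules at ωB97M-V/def2-TZVP//B3LYP-D3(BJ)/def2-SVP in the gas phase of the methylsulfonyl member lies 2.2 kcal/mol below that of the methyl member.

What do the two transition states look like? The path in each member is exo, with the aldehyde carbonyl group s-cis to the C1-C7 double bond and with six reacting atoms in the ring. The charges are IAO charges and the bond orders are of Wiberg's kind, in the IAO basis, at B3LYP-D3(BJ)/def2-SVP. The transition state is early in both members. The two members are about the same in the mean share of their change in bond order that the two forming bonds have made, the charge on C4, the charge on C3, the charge on C1 and the charge on C7, all at the transition state.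

The group on C6 stands next to C3. The bond to ask about is C3-C7, set against C4-C1 at the other end of the diene. At the transition state of the methyl member, C4-C1 is further along than C3-C7. Turning to the methylsulfonyl group, at the transition state of the methylsulfonyl member, C4-C1 is further along than C3-C7.

How evenly do the two new bonds change? The synchronicity at the transition state of the methyl member, 0.57, is smaller than that at the transition state of the methylsulfonyl member, 0.64.

Where does the step end? The reaction energy in electronic energy between the separate, relaxed molecules of the two sides at ωB97M-V/def2-TZVP//B3LYP-D3(BJ)/def2-SVP in the gas phase for the methylsulfonyl member, -53.3 kcal/mol, is lower than that for the methyl member, -49.7 kcal/mol.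

And how do the barriers look at the level of the geometries? The barrier in electronic energy above the separated molecules at B3LYP-D3(BJ)/def2-SVP in the gas phase for the methylsulfonyl member, 7.1 kcal/mol, is lower than that for the methyl member, 9.1 kcal/mol.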